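Which molecules stand on each side of the step `COC(=O)C[n:8]1[n:4][n:1][c:2](C(F)(F)F)[n:9]1>>COC(=O)C[N-:8][N+:9]#[C:2]C(F)(F)F.[N:4]#[N:1]`, and which bonds between the labelled atoms are lost? In the reactant `COC(=O)C[n:8]1[n:4][n:1][c:2](C(F)(F)F)[n:9]1`, a trifluoromethyl group sits on C2, and N8 carries a methylene group that links it to a methyl ester. N4, N1 and N9 carry no substituent.

As drawn, from left to right, this step is a loss of dinitrogen from a 2-substituted tetrazole to a nitrile imine.

The ring of the reactant has five atoms, four nitrogens and one carbon. Its bonds join N8 to N4, N4 to N1, N1 to C2, C2 to N9, and N9 to N8. Two ring bonds break, C2-N1 and N8-N4, and the ring opens. No new bond joins atoms that were apart in the ring. Two molecules stand on the product side. One is dinitrogen, `[N:4]#[N:1]`, made up of N4 and N1, with N4-N1 drawn as a triple bond. The other is the open chain `COC(=O)C[N-:8][N+:9]#[C:2]C(F)(F)F`, in which C2-N9 is drawn as a triple bond. In this chain, C2 has two neighbours, the trifluoromethyl carbon and N9, and N8 has two neighbours, N9 and the methylene carbon. N9 bears a formal positive charge and N8 a formal negative charge, and the reactant as drawn has no formal charges.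

The geometries come from B3LYP-D3(BJ)/def2-SVP and stay the same at both levels; a reaction energy is the difference between the separate, relaxed molecules of the two sides; the comparison is of electronic energies in the gas phase. At M06-2X/def2-TZVP this step's reaction energy is 21.2 kcal/mol; at ωB97M-V/def2-TZVP it is 24.3 kcal/mol: a shift of +3.1 kcal/mol. For this class (274 counted steps), the shift has a median of +3.6 kcal/mol, eight of ten from +3.0 kcal/mol to +5.4 kcal/mol; among those counted, this step lies inside that span. For a further step of this class, add 3.6 kcal/mol to its reaction energy at M06-2X/def2-TZVP to estimate the one at ωB97M-V/def2-TZVP, usually to within 1.8 kcal/mol (how far that span reaches from its median); the margin tells how well the one level can stand in for the other in this class, not how accurate either is. Applied to this step, the rule turns 21.2 kcal/mol into 24.8 kcal/mol (plus 3.6 kcal/mol); the value computed at ωB97M-V/def2-TZVP is 24.3 kcal/mol; the difference, 0.5 kcal/mol, is inside the margin.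

How often such an estimate holds was counted on some computed cases of the class; for further cases it may hold less often.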